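`COc1ccc(/[CH:9]=[N+:5](/C)[O-:4])cc1.C1[CH:8]=[CH:7]1`

Notes to self on the nitrone plus cyclopropene addition. Bonds that have to be made: C9-C8 forms and O4-C7 forms. Those are the two new sigma bonds, and nothing is drawn as breaking outright.

The whole reaction with labels is `COc1ccc(/[CH:9]=[N+:5](/C)[O-:4])cc1.C1[CH:8]=[CH:7]1>>COc1ccc([C@@H:9]2[N:5](C)[O:4][C@H:7]3C[C@@H:8]23)cc1`. The nitrone is `COc1ccc(/[CH:9]=[N+:5](/C)[O-:4])cc1`. Reading it off the drawing: C9 is the carbon that carries the methoxyphenyl ring and is doubly bonded to N5. N5 carries a methyl group and the formal positive charge. O4 sits on N5 with the formal negative charge. The other partner is `C1[CH:8]=[CH:7]1`, a three-membered ring in which C8 and C7 share the double bond and a methylene group bridges them. The product is `COc1ccc([C@@H:9]2[N:5](C)[O:4][C@H:7]3C[C@@H:8]23)cc1`.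

In the product the atoms O4, N5, C9, C8 and C7 make up a five-membered ring, and the old three-membered ring stays on as a fused ring sharing the C8-C7 edge. As drawn, C9-N5 drops to a single bond and C8-C7 drops to a single bond. The formal charges on N5 and O4 are gone in the product. At the transition state the reacting atoms form a ring of five atoms, and the arrangement is endo.

Questions for the walk along the path. Where do the two partners stand near the start of the stretch in which the bonds change, and what is the energy there? Where on that stretch does the transition state lie? How far have the two new bonds come at that point, one against the other? How high is the barrier?

Conventions, once: the level is B3LYP-D3(BJ)/def2-SVP in the gas phase and the energies are given in electronic energy, unless something else is named; a barrier is counted from the complex of the two partners. Also, bond orders are Wiberg bond orders in the IAO basis.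

Starting at the reactant end, the things to look at are the two gaps between the partners, from C9 across to C8 and from O4 across to C7. 1% into the stretch of the path in which the bonds change, the electronic energy at B3LYP-D3(BJ)/def2-SVP in the gas phase stands at 5.1 kcal/mol above the complex of the two partners; C9-C8 is 2.74 Å long (bond order 0.05), O4-C7 is 2.54 Å long (0.07).

Next thing to locate is the top of the profile. In the calculation, the transition state comes at 42% of the stretch of the path in which the bonds change. Judged by how far the bond changes have come, the transition state is early. As for the two new bonds against each other, O4-C7 and C9-C8 are about equally far along at the transition state. On the question of stages, along the path the bonds change in one stage.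

The height of that top comes out as a barrier of 12.8 kcal/mol in electronic energy above the complex of the two partners at B3LYP-D3(BJ)/def2-SVP in the gas phase. Redoing the energy on the same geometry gives a barrier of 15.5 kcal/mol in electronic energy above the complex of the two partners at ωB97M-V/def2-TZVP//B3LYP-D3(BJ)/def2-SVP in the gas phase.

Now move on past the top toward the product end and look again at the same two contacts, their lengths and their bond orders. 51% into the stretch of the path in which the bonds change, the electronic energy at B3LYP-D3(BJ)/def2-SVP in the gas phase stands at 11.8 kcal/mol above the complex of the two partners; C9-C8 is 2.14 Å long (bond order 0.43), O4-C7 is 2.03 Å long (0.43).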